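In `CC[N+:4](=[CH2:7])[O-:9].FC(F)(F)[C:6]#[N:2]>>CC[N:4]1[CH2:7][N:2]=[C:6](C(F)(F)F)[O:9]1`, two bonds have to be made, C7-N2 and O9-C6. As drawn, C7-N4 drops to a single bond, and N2-C6 goes from a triple bond to a double bond. The step drawn here, read from left to right, is a 1,3-dipolar cycloaddition of a nitrone to a nitrile. Partner A is `[CH2:7]=[N+:4]([O-:9])CC`, which bears N4, C7 and O9, and partner B is `[N:2]#[C:6]C(F)(F)F`, which bears N2 and C6. N4 bears an ethyl group, C7 is a methylene end, and C6 bears a trifluoromethyl group. The product holds a ring of five atoms.

So far this is connectivity alone, and it leaves every question about the path open. The first thing to settle: does the path stop at an intermediate, or is there a single saddle point between the two ends? The path runs in one stage. The saddle point carries a single imaginary frequency of 403i cm-1.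

How long are the two new bonds at that point? The optimised structure has 2.17 Å for C7-N2 and 1.77 Å for O9-C6 at the transition state. Next come a C7-N2 distance of 1.46 Å at the product end of the path and an O9-C6 distance of 1.35 Å. A distance is one measure; how much bond exists is a separate matter. The charges are IAO charges and the bond orders are of Wiberg's kind, in the IAO basis, at B3LYP-D3(BJ)/def2-SVP. How much of each new bond is there at the saddle point? The bond order of O9-C6 at the transition state, 0.50, is larger than that of C7-N2, 0.34. And what share of the whole change is that? C7-N2 has made 32% of its change in bond order at the transition state, and O9-C6 has made 44% of its change in bond order. What about the bonds already present, C7-N4, N2-C6 and N4-O9? The same structure has a C7-N4 bond order of 1.46 and an N2-C6 bond order of 2.40, with an N4-O9 bond order of 1.11. Where between reactant and product does all this place the saddle point? The saddle point is early.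

Which partner supplies the electrons? Partner A has given up 0.19 e of charge at the transition state, and partner B has taken up 0.19 e of charge at the transition state. What do the frontier orbitals of the two partners say? The gap from the HOMO of partner B to the LUMO of partner A at B3LYP-D3(BJ)/def2-SVP, 10.0 eV, is larger than the gap from the HOMO of partner A to the LUMO of partner B at B3LYP-D3(BJ)/def2-SVP, 5.2 eV.

For the energies from here on, unless something else is named, an energy here is an electronic energy at ωB97M-V/def2-TZVP on geometries from B3LYP-D3(BJ)/def2-SVP in the gas phase, and a barrier is counted from the separated molecules. What does it cost to bend each partner into its shape at the saddle point? The electronic distortion energy of partner B at B3LYP-D3(BJ)/def2-SVP in the gas phase, 11.2 kcal/mol, is smaller than that of partner A, 16.1 kcal/mol. What do the two bent partners gain back from each other? Their contact brings an electronic interaction energy of -25.6 kcal/mol between the two distorted partners at the transition state at B3LYP-D3(BJ)/def2-SVP in the gas phase. How high, then, is the barrier? The calculation gives a barrier of 4.9 kcal/mol in electronic energy above the separated molecules at ωB97M-V/def2-TZVP//B3LYP-D3(BJ)/def2-SVP in the gas phase. And where does the step end? It ends with a -33.9 kcal/mol reaction energy in electronic energy between the separate, relaxed molecules of the two sides at ωB97M-V/def2-TZVP//B3LYP-D3(BJ)/def2-SVP in the gas phase.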